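Student: What happens, bond by bond, when this four-membered ring with an oxygen in it opens, and how high is the climb?

Tutor: Let us start at the reactant end and read the structures with care. The step as drawn is `N#Cc1ccc([C@H:4]2[CH:2]=[C:7](C(F)(F)F)[O:3]2)cc1>>N#Cc1ccc(/[CH:4]=[CH:2]/[C:7](C(F)(F)F)=[O:3])cc1`. The step drawn here, read from left to right, is a four-electron ring opening of a 2H-oxete.

The reactant holds a four-membered ring. Going round it, you meet O3, C4, C2 and C7. C4 carries a hydrogen and the benzene ring with its cyano group, and it is the stereocentre of the molecule as drawn. C2 carries a hydrogen. C7 carries the trifluoromethyl group. C2 and C7 are joined by a double bond, while O3 is tied by single bonds to C7 and to C4.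

Now look across the arrow. On the right the ring is gone, and an open chain runs from C4 through C2 and C7 to O3. Reading the two drawings against each other, O3-C4 breaks. O3-C7 rises to a double bond, C2-C4 rises to a double bond, and C7-C2 drops to a single bond.

To follow this along the path, we need two conventions. The bond orders are of Wiberg's kind, in the IAO basis. Also, barriers are counted from the minimum at the reactant end of the path; unless something else is named they are given in electronic energy, in the gas phase, at B3LYP-D3(BJ)/def2-SVP.

Take O3-C4 near the start of the stretch: how long is it, and where does the energy stand? At 5% of the stretch of the path in which the bonds change the electronic energy at B3LYP-D3(BJ)/def2-SVP in the gas phase is 6.6 kcal/mol above the minimum at the reactant end of the path, with O3-C4 at 1.57 Å (bond order 0.84).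

Where does the transition state lie as O3-C4 stretches? The transition state comes at 55% of the stretch of the path in which the bonds change.

How far has the bond change around O3, C4, C2 and C7 come there? Judged by how far the bond change has come at the transition state, 49% (under 40% early, over 60% late), the transition state is central; the per cent of the stretch says where it lies on the way, which is another measure.

At what point has O3-C4 gone through the middle of its own change? O3-C4 reaches half of its change at 56% of the stretch of the path in which the bonds change.

How high is the barrier that O3-C4 has to pass? The step that takes O3-C4 apart has a barrier in electronic energy above the minimum at the reactant end of the path at B3LYP-D3(BJ)/def2-SVP in the gas phase that comes to 16.8 kcal/mol, and right beside it stands a barrier in electronic energy above the minimum at the reactant end of the path at ωB97M-V/def2-TZVP//B3LYP-D3(BJ)/def2-SVP in the gas phase that comes to 21.1 kcal/mol. The path has a single stage.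

And what does O3-C4 look like towards the close of the stretch? At 96% of the stretch of the path in which the bonds change the electronic energy at B3LYP-D3(BJ)/def2-SVP in the gas phase is 5.4 kcal/mol above the minimum at the reactant end of the path, with O3-C4 at 2.28 Å (bond order 0.13). The point at 96% of that stretch is not the path's end: its energy stands 37.9 kcal/mol above the minimum at the product end of the path. The step as a whole has a reaction energy of -32.5 kcal/mol in electronic energy between the minima at the two ends of the path at B3LYP-D3(BJ)/def2-SVP in the gas phase.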